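`CC(=O)N[C@H:2]1[CH:4]=[CH:3][CH:5]=[CH:1]1`

I start with the bonds. H2-C2 breaks. H2-C1 forms. C1 and C2 are neighbours in the five-membered ring, so the hydrogen moves from one ring carbon to the next one. I write the reactant as `CC(=O)N[C@H:2]1[CH:4]=[CH:3][CH:5]=[CH:1]1` and the product as `CC(=O)N[C:2]1=[CH:4][CH:3]=[CH:5][CH2:1]1`.

The double bonds have to move along with it. C2-C4 rises to a double bond. C4-C3 drops to a single bond. C3-C5 rises to a double bond. C5-C1 drops to a single bond. The acetamide nitrogen stays on C2 throughout. In the reactant C2 carries H2 and four single bonds. In the product C2 is part of the diene and C1 is the methylene carbon.

That settles the step. Now the questions. How high is the saddle point? And which number do I mean when I say "the barrier"?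

I fix a convention before any number: what follows is electronic energy at ωB97M-V/def2-TZVP on geometries from B3LYP-D3(BJ)/def2-SVP in the gas phase wherever nothing else is named, with each barrier counted from the minimum at the reactant end of the path.

On that footing the hydrogen shift shows a 25.2 kcal/mol barrier in electronic energy above the minimum at the reactant end of the path at ωB97M-V/def2-TZVP//B3LYP-D3(BJ)/def2-SVP in the gas phase.

That is the bare surface. Next kind of energy. Zero-point energy is the vibrational energy that a molecule keeps even in its lowest quantum state. What does it do here? In the frequency calculation, going from electronic energy to electronic energy with zero-point energy at B3LYP-D3(BJ)/def2-SVP in the gas phase lowers the barrier, counted from the minimum at the reactant end of the path, by 2.5 kcal/mol. The step then has a 22.7 kcal/mol barrier in electronic energy with zero-point energy above the minimum at the reactant end of the path at ωB97M-V/def2-TZVP//B3LYP-D3(BJ)/def2-SVP in the gas phase.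

On to enthalpy. With the thermal terms included I get a 22.6 kcal/mol barrier in enthalpy above the minimum at the reactant end of the path at ωB97M-V/def2-TZVP//B3LYP-D3(BJ)/def2-SVP in the gas phase.

On to free energy, all modes taken as harmonic. The computed value is a 22.6 kcal/mol barrier in free energy (harmonic, 1 atm) above the minimum at the reactant end of the path at ωB97M-V/def2-TZVP//B3LYP-D3(BJ)/def2-SVP in the gas phase.

What if the low modes are treated differently? For that treatment, going from electronic energy to free energy (low modes after Grimme, 1 atm) at B3LYP-D3(BJ)/def2-SVP in the gas phase lowers the barrier, counted from the minimum at the reactant end of the path, by 2.4 kcal/mol. The barrier of that kind comes out as a 22.8 kcal/mol barrier in free energy (low modes after Grimme, 1 atm) above the minimum at the reactant end of the path at ωB97M-V/def2-TZVP//B3LYP-D3(BJ)/def2-SVP in the gas phase.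

One choice remains, the standard state. One molecule goes in and one molecule comes out. With the other standard state the calculation yields a 22.8 kcal/mol barrier in free energy (low modes after Grimme, 1 M) above the minimum at the reactant end of the path at ωB97M-V/def2-TZVP//B3LYP-D3(BJ)/def2-SVP in the gas phase.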